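`C[Si:8](C)(c1ccc(Cl)cc1)[CH2:1][C:4]#[N:2]`

Let us begin with what is on the board. Si8 carries two methyl groups and a para-chlorophenyl ring, and its fourth neighbour is the methylene carbon C1. C1 is bonded to C4, the carbon of the cyano group, and C4 ends in the nitrile nitrogen N2. We write the whole change out: `C[Si:8](C)(c1ccc(Cl)cc1)[CH2:1][C:4]#[N:2]>>C[Si:8](C)(c1ccc(Cl)cc1)[N:2]=[C:4]=[CH2:1]`. The step drawn here, read from left to right, is a 1,3 shift of silicon from carbon to nitrogen in alpha-silyl nitriles. Reading across the arrow, Si8-N2 forms and Si8-C1 breaks. C1-C4 gains double-bond character, and C4-N2 goes from a triple bond to a double bond as drawn.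

What would we make of this with the structures alone? The forecaster pictured silicon bridging C1 and N2 at the saddle point. It reasoned that silicon can take a fifth neighbour. It thought the para-chlorophenyl ring should make silicon slightly more receptive to the nitrile nitrogen. It expected the barrier to be accessible. For the overall change, the forecaster reasoned that silicon-nitrogen bonds are stronger than silicon-carbon bonds. It argued that trading the carbon-nitrogen triple bond for two cumulated double bonds should be costly. It expected the step to be mildly uphill.

So how high is the climb, and where does it end? Before we write any energy, we fix our terms: what follows is electronic energy at ωB97M-V/def2-TZVP on geometries from B3LYP-D3(BJ)/def2-SVP in the gas phase, with each barrier counted from the reactant at its lowest located minimum, wherever nothing else is named. For the saddle point between our two structures, the calculation finds a barrier that comes to 52.5 kcal/mol above the reactant at its lowest located minimum, in electronic energy at ωB97M-V/def2-TZVP//B3LYP-D3(BJ)/def2-SVP in the gas phase. The blind forecast of 36.0 kcal/mol for the barrier in electronic energy above the reactant at its lowest located minimum at ωB97M-V/def2-TZVP//B3LYP-D3(BJ)/def2-SVP in the gas phase lies 16.5 kcal/mol under the calculated value.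

What do other levels say about this same saddle point? With the saddle point and the minima on both sides kept as optimised at B3LYP-D3(BJ)/def2-SVP, the barrier in electronic energy above the reactant at its lowest located minimum in the gas phase comes to 54.8 kcal/mol at B3LYP-D3(BJ)/def2-SVP, 55.2 kcal/mol at B3LYP/6-31G(d), 54.4 kcal/mol at M06-2X/6-311+G(d,p), 51.0 kcal/mol at PBE0-D3(BJ)/def2-TZVP and 52.5 kcal/mol at ωB97M-V/def2-TZVP. We can now take them one at a time against the level of the geometries. Beginning with the first, from B3LYP-D3(BJ)/def2-SVP to B3LYP/6-31G(d)//B3LYP-D3(BJ)/def2-SVP the barrier, counted from the reactant at its lowest located minimum, moves by 0.4 kcal/mol: the two values count as about the same; both barriers are in electronic energy in the gas phase. Next, from B3LYP-D3(BJ)/def2-SVP to M06-2X/6-311+G(d,p)//B3LYP-D3(BJ)/def2-SVP the barrier, counted from the reactant at its lowest located minimum, moves by 0.4 kcal/mol: the two values count as about the same; both barriers are in electronic energy in the gas phase. And for the third, from B3LYP-D3(BJ)/def2-SVP to PBE0-D3(BJ)/def2-TZVP//B3LYP-D3(BJ)/def2-SVP the barrier, counted from the reactant at its lowest located minimum, falls by 3.8 kcal/mol; both barriers are in electronic energy in the gas phase.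

That leaves the far side of the path, where silicon stands on N2. The step has a reaction energy that comes to 9.2 kcal/mol between the minima at the two ends of the path, in electronic energy at ωB97M-V/def2-TZVP//B3LYP-D3(BJ)/def2-SVP in the gas phase. We also write down a reaction energy that comes to 7.7 kcal/mol between the minima at the two ends of the path, in electronic energy at B3LYP-D3(BJ)/def2-SVP in the gas phase. We add a reaction energy that comes to 9.2 kcal/mol between the reactant and the product, each at its lowest located minimum, in electronic energy at ωB97M-V/def2-TZVP//B3LYP-D3(BJ)/def2-SVP in the gas phase. The blind forecast of 5.0 kcal/mol for the reaction energy in electronic energy between the reactant and the product, each at its lowest located minimum at ωB97M-V/def2-TZVP//B3LYP-D3(BJ)/def2-SVP in the gas phase lies 4.2 kcal/mol under the calculated value.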